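In `CC(=O)[C:3]#[N+:4][O-:2].CO/[CH:7]=[CH:5]\C>>CO[C@H:7]1[O:2][N:4]=[C:3](C(C)=O)[C@H:5]1C` the bonds to be made are C3-C5 and O2-C7. As drawn, from left to right, this step is a 1,3-dipolar cycloaddition of a nitrile oxide to an alkene.

Which molecule brings which atoms? The nitrile oxide `CC(=O)[C:3]#[N+:4][O-:2]` brings the chain C3, N4 and O2. C3 is triply bonded to N4, N4 is singly bonded to O2, and the drawing puts a formal plus charge on N4 and a formal minus charge on O2. The alkene `C/[CH:5]=[CH:7]\OC` brings C5 and C7, joined by a double bond, and each of these two carbons carries one hydrogen.

What sits at the reacting atoms? C3 bears an acetyl group, whose carbonyl carbon is bonded directly to C3. C7 bears a methoxy group, attached through its oxygen. C5 bears a methyl group. As drawn, the methoxy and methyl groups stand cis across the C5-C7 double bond. N4 and O2 carry no substituent.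

Which end meets which? The drawn product pairs C3 with C5 and O2 with C7. The carbon with the acetyl group is thus joined to the carbon with the methyl group, and the oxygen of the nitrile oxide is joined to the carbon with the methoxy group.

What becomes of the bonds already there? As drawn, none of them breaks outright. C5-C7 drops to a single bond. C3-N4 is drawn triple in the nitrile oxide and double in the product. N4-O2 is drawn single on both sides.

What does the product look like? In `CO[C@H:7]1[O:2][N:4]=[C:3](C(C)=O)[C@H:5]1C` one ring of five atoms runs through O2, N4, C3, C5 and C7, and the drawing holds no formal charges. C3 carries the acetyl group and a double bond to N4. C5 carries the methyl group. C7 carries the methoxy group and is bonded to two oxygens, O2 and the methoxy oxygen. Both C5 and C7 are drawn as stereocentres.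

What lies between the two ends? At the saddle point the reacting atoms C3, N4, O2, C7 and C5 form a ring of five atoms. A path was followed from that saddle point down to both ends. How far along that path does the saddle point lie?

How far a bond has come means the share that it has made of its change in Wiberg bond order between the path's two ends; energies are electronic, at B3LYP-D3(BJ)/def2-SVP, in the gas phase, counted from the complex of the two partners. 7.4 kcal/mol up to the saddle point, -45.8 kcal/mol from end to end of the path. The saddle point has C3-C5 at 2.25 Å (bond order 0.24) and O2-C7 at 2.82 Å (bond order 0.10).

On the mean the two forming bonds have come 18% of their way at the saddle point; the 1,461 steps of its class computed alike show a median of 26%, eight of ten between 21% and 31%: this step lies under the lower end of that span. Up to a reaction energy of -34.6 kcal/mol, their median, these steps make up the more downhill half, with saddle points at a median of 24%; the other half at 29%: in this class the bonds have come less far at the saddle points of the more downhill steps; this step is of the more downhill half. Three classes computed alike, in the order of their median reaction energies, each with that median and with the median of how far the bonds have come at its saddle points: this step's class, 1,461 steps: -34.6 kcal/mol, 26%; a cycloreversion of a primary ozonide to a carbonyl oxide and a carbonyl compound, 32 steps: -10.1 kcal/mol, 54%; a [2+2] cycloreversion of a cyclobutanone to a ketene and an alkene, 32 steps: +22.7 kcal/mol, 52%. On a next step of this step's class allow for 5 points to either side of the class's median: eight of ten or more of its steps lie within that; less far the more downhill that next step is. For steps of this kind the more reliable ωB97M-V/def2-TZVP puts the reaction energy about 10 kcal/mol lower than B3LYP-D3(BJ)/def2-SVP does, which would make it about -56 kcal/mol for this step. At ωB97M-V/def2-TZVP the median reaction energy for this step's class would be about -45 kcal/mol in place of -34.6 kcal/mol.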